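`Cl/[CH:6]=[CH:3]/[CH:1]=[CH2:4].COC(=O)[C:8](F)=[CH2:9]`

Notes on one swapped halogen. Read the drawn structures before anything else. The diene `[CH2:4]=[CH:1]/[CH:3]=[CH:6]/Cl` has chlorine on C6 at one end and a bare methylene at C4, the other end. The dienophile has its ester group and a halogen both on C8, with a methylene end at C9: `[CH2:9]=[C:8](F)C(=O)OC` in the fluoro member, `[CH2:9]=[C:8](Br)C(=O)OC` in the bromo member. Two bonds form, C4-C8 and C6-C9. C1-C3 rises to a double bond, while C4-C1, C3-C6 and C8-C9 each drop to a single bond, and a ring of six atoms closes. The fluorine or bromine is the one change, and it stands directly on C8, an atom that gains a bond.

The forecaster reasoned that fluorine would push lone-pair density back into the alkene. It thought this would partly offset the ester group and raise the empty orbital the diene must attack. It mistakenly held that C8 bearing fluorine should be reluctant to bend out of plane as the new bond grows, though fluorine generally makes its carbon easier to pyramidalize. In the forecaster's view bromine should overlap poorly with the carbon pi system and would leave the pull of the ester intact. Bromine was thought to stabilize the developing charge and odd-electron character at C8 as a soft, polarizable atom. The forecaster concluded that the bromo dienophile would reach this exo transition state, with the ester carbonyl s-cis to the C8-C9 double bond, more easily than the fluoro one, and it guessed a size for the gap between the two barriers.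

Unless something else is named, an energy here is an electronic energy at ωB97M-V/def2-TZVP on geometries from B3LYP-D3(BJ)/def2-SVP in the gas phase, and a barrier is counted from the separated molecules. On the direction of the effect, the blind forecast that the bromo member would have the lower barrier holds: the barrier in electronic energy above the separated molecules at ωB97M-V/def2-TZVP//B3LYP-D3(BJ)/def2-SVP in the gas phase for the bromo member, 17.9 kcal/mol, is lower than that for the fluoro member, 19.1 kcal/mol. The blind forecast of 1.5 kcal/mol for the gap by which the bromo member would lie below the other, both barriers taken in electronic energy above the separated molecules at ωB97M-V/def2-TZVP//B3LYP-D3(BJ)/def2-SVP in the gas phase, came out 0.3 kcal/mol too large, which counts as a hit. Member against member, the barrier in electronic energy above the separated molecules at ωB97M-V/def2-TZVP//B3LYP-D3(BJ)/def2-SVP in the gas phase of the bromo member lies 1.2 kcal/mol below that of the fluoro member.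

Now each member's transition state, bond by bond. The halogen sits on C8. The bond to ask about next is C4-C8, and then C6-C9 at the methylene end of the dienophile. Bond orders are Wiberg bond orders in the IAO basis, at B3LYP-D3(BJ)/def2-SVP. For these two bonds, singly and as a mean, the two members are about the same in the mean share of their change in bond order that the two forming bonds have made, the share of its change in bond order that C4-C8 has made and the share of its change in bond order that C6-C9 has made, all at the transition state. Where along the path do the two saddle points stand? The transition state is early in both members. How evenly do the two new bonds come in within each member? The synchronicity at the transition state of the bromo member, 0.77, is smaller than that at the transition state of the fluoro member, 0.83.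

The step ends at the drawn ring, with chlorine on C6 and the ester group and halogen on C8. For that end point, the reaction energy in electronic energy between the separate, relaxed molecules of the two sides at ωB97M-V/def2-TZVP//B3LYP-D3(BJ)/def2-SVP in the gas phase for the fluoro member, -49.2 kcal/mol, is higher than that for the bromo member, -50.6 kcal/mol. One more pair of barriers goes in here, for a look at the method behind the geometries. The barrier in electronic energy above the separated molecules at B3LYP-D3(BJ)/def2-SVP in the gas phase for the fluoro member, 12.8 kcal/mol, is higher than that for the bromo member, 11.4 kcal/mol.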